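`O=[C:7]=[CH:4]Cl.FC[CH:1]=[O:9]`

Chlorine and one hydrogen sit on C4, the terminal carbon of the cumulated chain, and a fluoromethyl group and one hydrogen sit on C1, the aldehyde carbon: `O=[C:7]=[CH:4]Cl.FC[CH:1]=[O:9]>>O=[C:7]1[C@@H:4](Cl)[C@H:1](CF)[O:9]1`. The step drawn here, read from left to right, is a [2+2] cycloaddition of a ketene with a carbonyl compound to a beta-lactone.

Notes on the left side. The ketene is `O=[C:7]=[CH:4]Cl`: C7 is the central carbon, double-bonded to C4 on one side and to an unlabelled oxygen on the other, and it carries no other substituent. C4 is the only carbon of this molecule with a halogen on it. The partner is `FC[CH:1]=[O:9]`, fluoroacetaldehyde: C1 is double-bonded to O9, and the fluorine stands on the unlabelled methylene carbon next to C1. O9 bears nothing besides C1.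

Now the bonds. Two bonds form, both between the molecules: C4-C1 joins the terminal ketene carbon to the aldehyde carbon, and C7-O9 joins the central ketene carbon to the aldehyde oxygen. Inside the ketene, C4-C7 drops to a single bond. Inside the aldehyde, C1-O9 drops to a single bond. The double bond from C7 to the unlabelled oxygen stands on both sides of the arrow. No atom leaves.

What is new in `O=[C:7]1[O:9][C@@H:1](CF)[C@@H:4]1Cl` is a four-membered ring of three carbons and one oxygen. C7 now bears O9 as well as its carbonyl oxygen, and C4, with its chlorine, and C1, with its fluoromethyl group, are stereocentres as drawn.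

Both barriers are electronic energies in the gas phase, counted from the separated molecules, on geometries from B3LYP-D3(BJ)/def2-SVP. This step's barrier is 13.5 kcal/mol at B3LYP-D3(BJ)/def2-SVP and 18.4 kcal/mol at ωB97M-V/def2-TZVP: it moves by +4.9 kcal/mol. The 357 steps of its class computed alike show +4.8 kcal/mol in the median for that change, eight of ten between +3.5 kcal/mol and +6.6 kcal/mol: this step lies inside that span. Add the class's median to a barrier at B3LYP-D3(BJ)/def2-SVP: in eight of ten or more of these steps the sum lay within 1.8 kcal/mol of the barrier at ωB97M-V/def2-TZVP; on a next step of the class allow for as much. This step's own sum, 18.3 kcal/mol, misses its barrier at ωB97M-V/def2-TZVP by 0.1 kcal/mol: within the allowance.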